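In the reaction `O=[C:6]([CH:8]=[N+:7]=[N-:1])[CH2:3]F>>[N:1]#[N:7].O=[C:6]=[CH:8][CH2:3]F`, the carbonyl carbon C6 carries two groups: a fluoromethyl group, whose carbon C3 bears one fluorine and two hydrogens, and a diazo group, whose carbon C8 bears one hydrogen and is bonded to N7, with N1 at the terminal end. As drawn, from left to right, this step is a Wolff rearrangement. The formal charges of the reactant lie in the diazo group: plus on N7, minus on N1. The C8-N7 bond breaks, and the N7-N1 bond rises to a triple bond in the departing molecular nitrogen. The C3-C6 bond breaks and the C3-C8 bond forms, and the C6-C8 bond rises to a double bond. The new molecule `O=[C:6]=[CH:8][CH2:3]F` is a ketene: C6 is double-bonded to both oxygen and C8, and C8 now bears C3 and one hydrogen. Barriers from the reactant at its lowest located minimum, in electronic energy, in the gas phase, on geometries optimised at B3LYP-D3(BJ)/def2-SVP. Between M06-2X/def2-TZVP and ωB97M-V/def2-TZVP this step's barrier moves by -4.5 kcal/mol: from 41.2 kcal/mol to 36.7 kcal/mol. Of its class 107 steps are computed alike: for them that move has a median of -4.0 kcal/mol, and eight of ten lie between -4.3 kcal/mol and -3.7 kcal/mol: this step lies under the lower end of that span. Take the barrier at M06-2X/def2-TZVP of a next step computed alike and add the median of its class; the barrier at ωB97M-V/def2-TZVP should lie within 0.3 kcal/mol of that: in the class itself that held for eight of ten or more of the steps. Left as it stands, this step's 41.2 kcal/mol at M06-2X/def2-TZVP lies 4.5 kcal/mol from its barrier at ωB97M-V/def2-TZVP; the class's median added gives a sum of 37.2 kcal/mol, 0.5 kcal/mol away: outside the allowance. This step is itself among the 107 steps counted.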